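The ring in which the bonds change is the six-membered ring of the sultine on the left of `O=[S@@:1]1[CH2:5][CH:6]=[CH:9][CH2:3][O:7]1>>O=[S:1]=[O:7].[CH2:5]=[CH:6][CH:9]=[CH2:3]`. The step drawn here, read from left to right, is a retro-hetero-Diels-Alder loss of sulfur dioxide from a sultine to a diene. In this sultine, S1 is a stereocentre; it carries an exocyclic oxygen through a double bond and is bonded within the ring to O7 and to the methylene carbon C5. O7 links S1 to the other methylene carbon, C3, and a double bond joins C6 and C9. Each ring carbon bears only hydrogen beyond its ring bonds. Two bonds break: C5-S1 and C3-O7. C5-C6 rises to a double bond, C9-C3 rises to a double bond, C6-C9 drops to a single bond, and O7-S1 rises to a double bond. The step releases `O=S=O`, with two doubly bonded oxygens on sulfur, beside the open-chain diene `C=CC=C`. The two barriers told here count from the reactant at its lowest located minimum; in this class one molecule passes through the saddle point; all at B3LYP-D3(BJ)/def2-SVP in the gas phase, the geometries and harmonic frequencies too. To the electronic barrier is added the change in zero-point energy, the energy that a molecule's vibrations keep even at absolute zero. This step's barrier: 21.5 kcal/mol in electronic energy, 19.7 kcal/mol with zero-point energy; the correction is -1.8 kcal/mol. Counted over 324 of the class's steps, the correction has a median of -1.7 kcal/mol; the middle four fifths reach from -1.9 kcal/mol to -1.5 kcal/mol; the step told here lies inside that range. Taking 1.7 kcal/mol off the electronic barrier of each of these steps gave the one with zero-point energy to within 0.2 kcal/mol in at least four cases in five: the margin to keep. On this step the rule predicts 19.8 kcal/mol, the calculation finds 19.7 kcal/mol, 0.1 kcal/mol away, inside the margin.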